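The question is which bonds change in the rearrangement `C[C@:6](O)([CH:7]=O)[C:2](O)=[O:4]>>C/[C:6](O)=[C:2](/O)[O:4][CH:7]=O`, what barrier two levels of theory give it, and what to allow for on a next step of its class. The bond to be made is C7-O4 and the bond to be broken is C6-C7, while C6-C2 rises to a double bond and C2-O4 drops to a single bond. A class means here the same pattern of bonds that form, break or change their order, between the same elements; its members are steps of two public data sets, computed anew. The reactant is a carboxylic acid in which the carbon bonded to the acid group, C6, is a stereocentre with four different groups: a methyl group, a hydroxyl group, the formyl group with its carbon C7, and the acid group with its carbon C2. C6 carries no hydrogen. C7 bears one hydrogen and a doubly bonded oxygen, and C6 is its only other partner. C2 bears a hydroxyl group and the doubly bonded O4, and O4 has no other partner. The reacting atoms are three carbons and one oxygen, and none of them carries a formal charge as drawn. The formyl group passes from C6 to O4 in this one step, with its hydrogen and its doubly bonded oxygen staying on C7. At the saddle point the reacting atoms C6, C7, O4 and C2 form a ring of four atoms. No hydrogen changes its place, and the methyl group and both hydroxyl groups keep their carbons. What is new in the product `C/[C:6](O)=[C:2](/O)[O:4][CH:7]=O` is a carbon-carbon double bond between C6 and C2 and a formate ester group at O4: C6 now bears the methyl group, a hydroxyl group and that double bond, C2 bears a hydroxyl group and O4, and O4 links C2 to C7. The geometries come from B3LYP-D3(BJ)/def2-SVP; the barriers, electronic energies in the gas phase, count from the minimum at the reactant end of the path. This step's barrier is 53.0 kcal/mol at M06-2X/def2-TZVP and 54.9 kcal/mol at ωB97M-V/def2-TZVP: it moves by +1.9 kcal/mol. The class's own record, 241 steps computed alike: a median move of -0.4 kcal/mol, eight of ten from -1.3 kcal/mol to +0.7 kcal/mol: this step lies over the upper end of that span. The class's median move, -0.4 kcal/mol, is small: what counts on a next step of this class computed alike is the allowance: the barrier at M06-2X/def2-TZVP with the median added came within 1.1 kcal/mol of the barrier at ωB97M-V/def2-TZVP in eight of ten or more of these steps. For this step the sum did not come within the allowance: 52.6 kcal/mol, 2.3 kcal/mol from its barrier at ωB97M-V/def2-TZVP; without the median added the miss is 1.9 kcal/mol; this step is one of the 241 steps counted.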